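Which bonds have to be made and broken in `[BH3-:5][NH3+:9].CC(C)(F)[CH:1]=[O:4]>>[BH2:5][NH2:9].CC(C)(F)[CH2:1][OH:4]`? As drawn, from left to right, this step is a transfer of two hydrogens from an amine borane to a carbonyl group. H9-O4 and H5-C1 form, H9-N9 and B5-H5 break. What are the two molecules on the left? One is the amine borane, with a formal negative charge on B5 and a formal positive charge on N9; each of these two atoms carries three hydrogens, H5 on boron and H9 on nitrogen among them. The other is an aldehyde: C1 is double-bonded to O4 and carries one hydrogen, and its carbon neighbour bears a fluorine and two methyl groups. Where does each hydrogen end up? H5 passes from B5 to C1, H9 passes from N9 to O4, and C1-O4 drops to a single bond. On the right you have an alcohol, with the former H5 on C1 and the former H9 on O4, and B5 and N9 stand uncharged with two hydrogens each. Barriers are heights above the separated molecules; no structure was relaxed in a solvent model: each such model acts on the gas-phase geometries as they are; barriers are told in electronic energy, at B3LYP-D3(BJ)/def2-SVP. The barrier of this step is 4.0 kcal/mol in a conductor-like polarizable continuum model of acetonitrile, 5.3 kcal/mol in the SMD (solvation model based on density) continuum model of acetonitrile, a shift of +1.3 kcal/mol with the change of model. Across the 292 steps counted in this class, the shift of the barrier has +1.4 kcal/mol as its median and +1.1 kcal/mol to +1.6 kcal/mol as the span of eight in ten; this step, itself counted, lies within that span. If a further step of this class is in question, add 1.4 kcal/mol to its barrier in the conductor-like model of acetonitrile to estimate the one in the SMD model of acetonitrile, the margin being 0.3 kcal/mol (so far does the span reach from its median); that margin is on the change of model alone. Taking this step as the case, 4.0 kcal/mol plus 1.4 kcal/mol is 5.4 kcal/mol, while the SMD model of acetonitrile gives 5.3 kcal/mol, so that 0.1 kcal/mol lies between the two, inside the margin; the barrier in the conductor-like model of acetonitrile, left as it is, lies 1.3 kcal/mol from the value computed in the SMD model of acetonitrile.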